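`O[N:13]([NH:14][N:4]=[O:5])[CH3:2]>>O[N-:13]/[NH+:14]=[N:4]\[O:5][CH3:2]` is the first reaction and `[H]/N=[c:3]1\[o:9][cH:8][n:1][n:11]1C>>C[N:11]=[N+:1]=[CH-:8].N=[C:3]=[O:9]` is the second reaction. If two barriers are set side by side in electronic energy, do they keep their order and their distance from each other all the way to the free energy?

What has to be known about the first reaction before any energy is asked for? What the molecule is. The reactant `O[N:13]([NH:14][N:4]=[O:5])[CH3:2]` is an open chain. N13 carries three things: the methyl carbon C2, a hydroxyl group, and the nitrogen N14. N14 keeps one hydrogen and is joined on to N4. N4 is doubly bonded to the oxygen O5, and the chain ends there in a nitroso group. Which bonds change? C2-N13 breaks and C2-O5 forms: the methyl group leaves the nitrogen that held it and arrives at the nitroso oxygen. N4-O5 drops to a single bond. What is there at the end that was absent at the start? The product `O[N-:13]/[NH+:14]=[N:4]\[O:5][CH3:2]` has a methoxy group on N4, a double bond drawn from N4 to N14, a positive formal charge on N14 and a negative one on N13. The hydroxyl group stays on N13 and the hydrogen stays on N14. All atoms are still held in one molecule.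

Now the second reaction, with the same questions. The reactant `[H]/N=[c:3]1\[o:9][cH:8][n:1][n:11]1C` is a ring of five atoms: C3, O9, C8, N1 and N11, in that order round. Outside the ring, C3 holds an imine nitrogen with one hydrogen by a double bond, N11 holds a methyl group, and C8 holds a hydrogen. Which bonds change? N11-C3 breaks and C8-O9 breaks, and with these two the ring comes apart into two pieces of molecule. C3-O9 rises to a double bond, and N11-N1 rises to a double bond. What is there at the end? One product is `C[N:11]=[N+:1]=[CH-:8]`, a chain of C8, N1 and N11 with the methyl group still on N11, a negative formal charge on C8 and a positive one on N1. The other is `N=[C:3]=[O:9]`, isocyanic acid, in which C3 is doubly bonded both to O9 and to the nitrogen that was the imine nitrogen of the ring compound. Every pair of atoms joined in the products was already joined in the reactant.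

Where are the two alike, read off the drawings alone? Each starts from one neutral molecule. Each has a methyl group on a nitrogen that is itself bonded to another nitrogen. Each ends with a plus and a minus formal charge that the starting drawing lacks. Where do they part? In one, a methyl group moves along an open chain from nitrogen to oxygen; in the other, the methyl group stays where it is and a ring is opened at two places. One makes a bond for the bond it gives up; the other only gives bonds up. One has carbon atoms in its reacting skeleton and a ring to open, the other has a chain of nitrogens with an oxygen at the end. A sceptic wants the count of molecules and the part of hydrogen stated outright: the second reaction's one reactant molecule ends as two molecules, the first reaction's stays one; in neither is a hydrogen among the atoms whose bonds form or break.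

What has to be fixed before a barrier means anything? All barriers here stand at ωB97M-V/def2-TZVP on geometries from B3LYP-D3(BJ)/def2-SVP in the gas phase; each barrier is counted from the minimum at the reactant end of the path. And from where do the terms beyond the electronic energy come? Zero-point and thermal terms come from the frequencies at B3LYP-D3(BJ)/def2-SVP, at 298.15 K. From electronic energy to free energy, the first reaction's barrier in kcal/mol reads 64.8, 63.1 (zero-point energy added), 62.9 (enthalpy), 63.4 (free energy, harmonic, 1 atm), 63.3 (free energy, low modes after Grimme, 1 M). The barrier of the second reaction, kind by kind, in kcal/mol: 66.8 (electronic energy), 63.0 (with zero-point energy), 63.6 (enthalpy), 62.6 (free energy, harmonic, 1 atm), 62.5 (free energy, low modes after Grimme, 1 M).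

What does the zero-point energy do to each barrier? In the calculation, adding zero-point energy moves the second reaction's barrier by -3.8 kcal/mol and the first reaction's by -1.7 kcal/mol: the second reaction's step is the lower by 2.1 kcal/mol. And what happens between enthalpy and free energy? From enthalpy to free energy (harmonic, 1 atm) the first reaction's barrier shifts by +0.5 kcal/mol and the second reaction's by -1.0 kcal/mol; 1.5 kcal/mol lies between the two steps, and the higher one is the first reaction's. Is either zero-point step unusual among reactions of its own kind? Set against other computed reactions, the first reaction's zero-point step, -1.7 kcal/mol, lies between the first and the last tenth of the 5,363 computed reactions in which one molecule stays one: median -2.2 kcal/mol, first and last tenth -3.9 kcal/mol and -0.9 kcal/mol. By the same test, the second reaction's zero-point step, -3.8 kcal/mol, lies between the first and the last tenth of the 1,588 computed reactions in which one molecule ends as more: median -4.2 kcal/mol, first and last tenth -6.1 kcal/mol and -2.3 kcal/mol. Does the change of standard state touch anything? Moving the standard state from 1 atm to 1 M leaves both free-energy barriers as they are: in each reaction one species goes in and one saddle point comes out. What, then, of the opening question? The second reaction's barrier is the higher by 2.0 kcal/mol in electronic energy and the lower by 0.8 kcal/mol in free energy (low modes after Grimme, 1 M): the two have changed places. And how do other such pairs stand on the zero-point step? Counted over computed pairs, as in 66 of 100 pairs of this kind, the reaction whose molecule ends as more has the lower zero-point step.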